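The groups at the reacting atoms can be read straight off `C/[CH:5]=[CH:9]/[CH:7]=[CH2:8].COC[C:3](C)=[S:2]>>COC[C@@:3]1(C)[C@H:5](C)[CH:9]=[CH:7][CH2:8][S:2]1`. As drawn, from left to right, this step is a hetero-Diels-Alder reaction of a diene with a thiocarbonyl compound. In the diene `[CH2:8]=[CH:7]/[CH:9]=[CH:5]/C`, the two ends differ: C5 carries a methyl group and one hydrogen, while C8 is a methylene end. The inner carbons of the diene, C9 and C7, carry one hydrogen each. In the thiocarbonyl compound `COC[C:3](C)=[S:2]`, C3 carries a methyl group and a methoxymethyl group and is double-bonded to S2, which has no other substituent. Two bonds form: C5-C3 joins carbon to carbon, and C8-S2 joins the methylene end to sulfur. C3-S2 drops to a single bond. C5-C9 drops to a single bond, C7-C8 drops to a single bond, and C9-C7 rises to a double bond. The product is a ring of six atoms with one sulfur in it. C3 now bears its methyl and methoxymethyl groups along with its bonds to C5 and S2, C5 bears its methyl group and one hydrogen along with its bonds to C3 and C9, and C8 now bears sulfur. Counted from the separated molecules: electronic energies, gas phase, geometries from B3LYP-D3(BJ)/def2-SVP throughout. 12.7 kcal/mol at M06-2X/def2-TZVP, 14.2 kcal/mol at ωB97M-V/def2-TZVP: this step's barrier moves by +1.5 kcal/mol between the two. The 148 steps of its class computed alike show +0.6 kcal/mol in the median for that change, eight of ten between -0.5 kcal/mol and +1.2 kcal/mol: this step lies over the upper end of that span. The allowance is larger than the size of the class's median move, +0.6 kcal/mol, and carries more weight; the ωB97M-V/def2-TZVP barrier of a next step computed alike is estimated from its M06-2X/def2-TZVP barrier by adding the class's median, and 1.1 kcal/mol is the allowance: eight of ten or more of the steps counted came within the allowance. If nothing is added, this step's barrier at M06-2X/def2-TZVP is 1.5 kcal/mol off the one at ωB97M-V/def2-TZVP; the sum with the median is 13.3 kcal/mol, 0.9 kcal/mol the distance left: within the allowance; that allowance is the span's longer side from the median: a step can lie beyond the end nearer the median and within the allowance. This step is not among the 148 steps counted.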